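`C[C:4]1=[CH:3][CH2:8][S:10](=O)(=O)[CH2:7][CH:9]=[C:2]1C#N>>C/[C:4]([CH:3]=[CH2:8])=[C:2](\C#N)[CH:9]=[CH2:7].O=[S:10]=O`

`C[C:4]1=[CH:3][CH2:8][S:10](=O)(=O)[CH2:7][CH:9]=[C:2]1C=O>>C/[C:4]([CH:3]=[CH2:8])=[C:2](\C=O)[CH:9]=[CH2:7].O=[S:10]=O`

The pair shown is made of two reactions of a single class: from left to right as drawn, a cheletropic loss of sulfur dioxide from a 2,7-dihydrothiepine 1,1-dioxide to a hexa-1,3,5-triene whose middle double bond is cis along the chain each time.

The cyano member and the formyl member have the same seven-membered ring skeleton on the left-hand side, and both give sulfur dioxide on the right-hand side. Each left-hand side is a single molecule: a ring closed through S10, which carries two oxygens, with methylene carbons C7 and C8 on S10, double bonds between C3 and C4 and between C2 and C9, and a methyl group on C4. Each right-hand side is two molecules: sulfur dioxide, which holds S10, and an open chain of six carbons running C8, C3, C4, C2, C9, C7, with three double bonds. C8-S10 and C7-S10 break, and the ring is open. C8-C3, C4-C2 and C9-C7 each rise to a double bond. C3-C4 and C2-C9 each drop to a single bond. The one group that is changed stands on C2: a cyano group in the cyano member, a formyl group in the formyl member. C2 is an atom whose bonds change, on both sides. The group sits directly on it, with C9 and C7 between C2 and S10.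

Right-hand side less left-hand side, taken between the separate, relaxed molecules of the two sides: that is either member's reaction energy; the level B3LYP-D3(BJ)/def2-SVP and electronic energy are common to the four reaction energies; reaction energies are ranked with their signs, the more negative being the lower, and not ranked at 1.0 kcal/mol or less apart; the four numbers rest on the structures optimised in the gas phase.

In the gas phase the reaction energy of the cyano member is 10.4 kcal/mol and that of the formyl member 18.0 kcal/mol: the cyano member is lower in reaction energy by 7.6 kcal/mol.

The cyano member has a reaction energy of 13.3 kcal/mol in a conductor-like polarizable continuum model of acetonitrile, the formyl member one of 21.2 kcal/mol: the cyano member is lower in reaction energy by 7.9 kcal/mol.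

Run the formyl member's reaction forwards and the cyano member's backwards, on paper: the energy of that exchange is the formyl member's reaction energy less the cyano member's.

On going from the gas phase to the conductor-like model of acetonitrile the reaction energy of the cyano member shifts by +2.9 kcal/mol, the one of the formyl member by +3.2 kcal/mol; the difference between the two changes by 0.3 kcal/mol, from +7.6 kcal/mol to +7.9 kcal/mol.

The count for this class covers 128 pairs built from 92 reactions: the median sizes are 3.0 kcal/mol for the shift of a reaction energy and 0.4 kcal/mol for the change of a difference; in eight pairs out of ten the change stays at 0.7 kcal/mol or less; for the 82 pairs that can be ranked in the gas phase, the ranking in the conductor-like model of acetonitrile is the same in 70, reversed in none and too close to call in 12; this pair was itself counted.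

Given a further pair from this class, estimate the difference in the conductor-like model of acetonitrile by the one in the gas phase; eight times out of ten the two lie within 0.7 kcal/mol; the ranking is kept in 70 of 82 ranked pairs; for a single reaction energy the median shift is 3.0 kcal/mol, two times the difference's 0.4 kcal/mol or more; the 0.7 kcal/mol reflects how the differences scatter, not how accurate the continuum model is.

For this pair the rule is off by 0.3 kcal/mol, a miss within the 0.7 kcal/mol that covers eight pairs in ten; the cyano member stays the lower member, in the gas phase and in the conductor-like model of acetonitrile.

How often such an estimate holds was counted on some computed cases of the class; for further cases it may hold less often.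

The gas-phase reaction energies are better taken from ωB97M-V/def2-TZVP, which on the same geometries gives +18.4 kcal/mol for the cyano member and +26.4 kcal/mol for the formyl member.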